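A: Start from the reactant, `[CH:5]#[C:7][CH2:6][C@@H:9](C)[OH:4]`. C9 carries a methyl group, the hydroxyl oxygen O4 with its hydrogen H4, and the methylene carbon C6. C6 is joined to C7, and C7 is triply bonded to the terminal carbon C5.

B: And the products?

A: `C[CH:9]=[O:4]` and `[CH2:5]=[C:7]=[CH2:6]`. Read against the reactant, O4-H4 breaks and C9-C6 breaks, while C5-H4 forms. C9-O4 rises to a double bond, and C6-C7 rises to a double bond as well. The triple bond between C7 and C5 becomes the second double bond of the three-carbon product.

B: So H4 travels from oxygen to the terminal alkyne carbon. Which atoms take part at the saddle point?

A: H4, O4, C9, C6, C7 and C5. At the saddle point the reacting atoms form a ring of six atoms.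

B: Where were the structures optimised, and how are the energies counted?

A: For everything that comes now, the level is B3LYP-D3(BJ)/def2-SVP in the gas phase and the energies are given in electronic energy, unless something else is named; a barrier is counted from the minimum at the reactant end of the path. The other two levels are single points on the saddle point and on the minima on both sides of it.

B: Then two questions are open. What does leaving the geometry's own level do to the barrier, and how high is the barrier at each level?

A: Take the shifts one level at a time. Going from B3LYP-D3(BJ)/def2-SVP to M06-2X/def2-TZVP//B3LYP-D3(BJ)/def2-SVP, in electronic energy in the gas phase, raises the barrier, counted from the minimum at the reactant end of the path, by 7.5 kcal/mol.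

B: And the remaining level?

A: Going from B3LYP-D3(BJ)/def2-SVP to ωB97M-V/def2-TZVP//B3LYP-D3(BJ)/def2-SVP, in electronic energy in the gas phase, raises the barrier, counted from the minimum at the reactant end of the path, by 7.5 kcal/mol.

B: Now the heights themselves, in that order of levels.

A: For this hydrogen transfer with cleavage of the carbon chain, keeping the structures of the saddle point and of the minima on both sides as B3LYP-D3(BJ)/def2-SVP gave them, the barrier in electronic energy above the minimum at the reactant end of the path in the gas phase is 37.9 kcal/mol at B3LYP-D3(BJ)/def2-SVP, 45.4 kcal/mol at M06-2X/def2-TZVP and 45.4 kcal/mol at ωB97M-V/def2-TZVP.

B: What about the energy between the two ends of the path?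

A: With the geometry's own level the calculation finds a reaction energy in electronic energy between the minima at the two ends of the path at B3LYP-D3(BJ)/def2-SVP in the gas phase that comes to 5.9 kcal/mol.

B: Next level.

A: There the two products come out with a reaction energy in electronic energy between the minima at the two ends of the path at M06-2X/def2-TZVP//B3LYP-D3(BJ)/def2-SVP in the gas phase that comes to 12.9 kcal/mol.

B: And the third one?

A: The single points yield a reaction energy in electronic energy between the minima at the two ends of the path at ωB97M-V/def2-TZVP//B3LYP-D3(BJ)/def2-SVP in the gas phase that comes to 10.4 kcal/mol.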